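`CO[C-:6]([CH:3]=[CH2:7])[N+:5]#[C:2]C>>CO[C:6]1=[CH:3][CH2:7][C:2](C)=[N:5]1`

`C[C-:6]([CH:3]=[CH2:7])[N+:5]#[C:2]C>>C[C:6]1=[CH:3][CH2:7][C:2](C)=[N:5]1`

The two reactions drawn here belong to one class: read from left to right, each is a 1,5-electrocyclisation of a C-vinyl nitrile ylide.

The methoxy member and the methyl member share one skeleton: a vinyl group, made up of C3 and its methylene end C7, stands on C6. C6 bears the formal negative charge and is bonded to N5, which bears the formal positive charge and is triple-bonded to C2; C2 carries a methyl group. In both members the one new bond is C2-C7, which closes a five-membered ring of C2, C7, C3, C6 and N5. No bond breaks. C6-C3 rises to a double bond, C3-C7 drops to a single bond and C2-N5 drops to a double bond. The one group that is changed stands on C6: a methoxy group, bonded through its oxygen, in the methoxy member, and a methyl group in the methyl member. No bond to C6 forms or breaks; C6 lies next to C3 and N5, two bonds from each end of C2-C7. The products are neutral rings with a carbon-nitrogen double bond, a methylene group at C7 and the changed group on C6.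

Both kinds of energy rest on the geometries computed at B3LYP-D3(BJ)/def2-SVP, and the harmonic frequencies are computed there too; both members' barriers are counted from the reactant at its lowest located minimum; two barriers that lie 1.0 kcal/mol or less apart count as too close to call; every barrier below is computed at B3LYP-D3(BJ)/def2-SVP in the gas phase; the free energies are for 298.15 K, each molecule taken as an ideal gas at 1 atm.

The methoxy member comes to a barrier of 10.1 kcal/mol in electronic energy, the methyl member to one of 13.3 kcal/mol: the methoxy member has the lower barrier, by 3.2 kcal/mol.

In free energy the barrier is 11.1 kcal/mol for the methoxy member and 13.5 kcal/mol for the methyl member; the methoxy member's is the lower by 2.4 kcal/mol.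

Going from electronic energy to free energy, the barrier of the methoxy member moves by +1.0 kcal/mol, that of the methyl member by +0.2 kcal/mol; with its sign, as the methyl member's barrier less the methoxy member's, the gap reads +3.2 kcal/mol and then +2.4 kcal/mol: a move of 0.8 kcal/mol.

Across 121 counted pairs of 108 reactions in this class, a barrier's move has a median size of 0.8 kcal/mol, a gap's move one of 0.4 kcal/mol, and eight of ten gaps move by no more than 1.1 kcal/mol; where the gap is called in electronic energy, in 58 pairs, the order holds in free energy in 43, turns in 1 and is too close to call in 14; the class's count takes in this pair too.

With a further pair of the class in view, the gap in electronic energy stands for the gap in free energy, give or take 1.1 kcal/mol in eight cases of ten; against a gap's 0.4 kcal/mol, a barrier's own median move is 0.8 kcal/mol: twice as much or more; these numbers are on the change of the kind of energy alone, not on how true the harmonic treatment is.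

For this pair the gap's move is 0.8 kcal/mol: within the 1.1 kcal/mol that covers eight cases of ten; and the order stands: the lower barrier is the methoxy member's in electronic energy and in free energy.

How often such an estimate holds was counted on some computed cases of the class; for further cases it may hold less often.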